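Which groups sit on the reacting atoms? The azide `FC(F)(F)c1ccc([N:8]=[N+:5]=[N-:1])cc1` is a chain of three nitrogens on a benzene ring. N8 carries that ring, and a trifluoromethyl group stands para to it. N5 is the middle nitrogen and bears a formal positive charge. N1 is the end nitrogen, bears a formal negative charge and has no substituent.

And on the other partner? The diene `C=CC[CH:9]=[CH2:3]` offers C9 and C3, the two carbons of a terminal double bond. C9 has one hydrogen and an allyl group on it. C3 is the methylene end, with two hydrogens and no other group. The second double bond of the diene stands at the end of that allyl group, one methylene carbon away from C9.

What does the reaction make of these atoms? The whole change is drawn as `FC(F)(F)c1ccc([N:8]=[N+:5]=[N-:1])cc1.C=CC[CH:9]=[CH2:3]>>C=CC[C@@H:9]1[N:8](c2ccc(C(F)(F)F)cc2)[N:5]=[N:1][CH2:3]1`. N8 joins C9, and N1 joins C3. The nitrogen with the benzene ring thus meets the carbon with the allyl group, and the bare end nitrogen meets the methylene end.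

Which bonds change? The new bonds are N8-C9 and N1-C3. N8-N5 drops to a single bond, and C9-C3 drops to a single bond. The benzene ring, the trifluoromethyl group and the second double bond of the diene are drawn the same on both sides of the arrow.

What ring results? The product `C=CC[C@@H:9]1[N:8](c2ccc(C(F)(F)F)cc2)[N:5]=[N:1][CH2:3]1` holds a five-membered ring that runs N8, N5, N1, C3, C9 and back to N8. N5 and N1 are joined by a double bond in it, and neither bears a formal charge. C9 now carries four different substituents, so it is a stereocentre. At the transition state the reacting atoms form a ring of five atoms.

How high is the barrier to this ring?

No structure was relaxed in a solvent: each number there rests on single points at the gas-phase geometries and is set against the gas phase; energies are electronic, at B3LYP-D3(BJ)/def2-SVP, the barrier counted from the complex of the two partners; 0.5 kcal/mol or less counts as about the same. The calculation finds a barrier of 18.9 kcal/mol in the gas phase.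

With the conductor-like model, acetonitrile lowers the barrier by 0.1 kcal/mol; toluene leaves it unchanged to the tenth of a kcal/mol: both count as about the same as in the gas phase. With SMD, acetonitrile lowers the barrier by 1.2 kcal/mol; toluene lowers it by 1.3 kcal/mol. Between the conductor-like model and SMD the barrier differs most for toluene: by 1.3 kcal/mol, SMD's being the lower.

Charges are IAO charges. The labelled atoms are the azide nitrogens N8, N5 and N1 and the alkene carbons C9 and C3, where N8-C9 and N1-C3 form and where N8-N5 and C9-C3 each drop to a single bond. At the transition state the labelled atoms bear 0.31 e less charge, signs aside, than at the reactant end of the path. Of every 100 of the 7,221 steps computed alike whose labelled atoms bear over 0.10 e less charge, signs aside, at the transition state, acetonitrile in the conductor-like model lowers the barrier in 31, leaves it about the same in 37 and raises it in 32: this step is one of the 37 with about the same barrier; in SMD acetonitrile lowers this step's barrier.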